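The reactant end of the path has two separate molecules, `Clc1ccccc1[N:6]=[N+:4]=[N-:9]` and `CC(=O)O[CH:5]=[CH2:7]`. The azide is a chain of three nitrogens: N6 is bonded to a chlorophenyl ring, N4 in the centre bears the formal positive charge, and N9 at the terminus bears the formal negative charge. The chlorine stands on the ring carbon next to the one bonded to N6. The alkene has an acetoxy group on C5, attached through the ester oxygen, and C5 is doubly bonded to C7, a methylene end. The reaction as drawn is `Clc1ccccc1[N:6]=[N+:4]=[N-:9].CC(=O)O[CH:5]=[CH2:7]>>CC(=O)O[C@@H:5]1[N:6](c2ccccc2Cl)[N:4]=[N:9][CH2:7]1`. As drawn, from left to right, this step is a 1,3-dipolar cycloaddition of an azide to an alkene.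

Read against each other, the two sides of the drawing name the changes. Two bonds form, N6-C5 and N9-C7. C5-C7 and N6-N4 each drop to a single bond. The drawn product `CC(=O)O[C@H:5]1[CH2:7][N:9]=[N:4][N:6]1c1ccccc1Cl` contains a five-membered ring of three nitrogens and two carbons and carries no formal charges. In that ring N6 bears the chlorophenyl ring and is bonded to N4 and C5, while N9 is doubly bonded to N4 and singly bonded to C7. C5 keeps the acetoxy group and one hydrogen and is a stereocentre. C7 is now a ring methylene between N9 and C5. The chlorophenyl and acetoxy groups stand on neighbouring ring atoms.

Unless the sentence names something else, read every energy as electronic energy at B3LYP-D3(BJ)/def2-SVP in the gas phase and every barrier as measured from the complex of the two partners, and the bond orders are of Wiberg's kind, in the IAO basis. How far apart do N6 and C5 stand, and N9 and C7, near the start of the stretch in which the bonds change? Once 4% of the stretch of the path in which the bonds change lies behind, the electronic energy at B3LYP-D3(BJ)/def2-SVP in the gas phase has come to 9.4 kcal/mol above the complex of the two partners; N6-C5 measures 2.52 Å (bond order 0.06), N9-C7 measures 2.54 Å (0.06). Where does the transition state lie? The transition state lies at 43% of the stretch of the path in which the bonds change. How high does it stand? The calculation gives a barrier of 18.7 kcal/mol above the complex of the two partners, in electronic energy at B3LYP-D3(BJ)/def2-SVP in the gas phase, and a barrier of 22.7 kcal/mol above the complex of the two partners, in electronic energy at ωB97M-V/def2-TZVP//B3LYP-D3(BJ)/def2-SVP in the gas phase. How far have the bond changes come at this saddle point? Judged by how far the bond changes have come at the transition state, 36% on average (under 40% early, over 60% late), the transition state is early; the per cent of the stretch says where it lies on the way, which is another measure. Along the path the bonds change in one stage.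

What do N6-C5 and N9-C7 look like on the product side of the transition state? Once 73% of the stretch of the path in which the bonds change lies behind, the electronic energy at B3LYP-D3(BJ)/def2-SVP in the gas phase has come to 7.3 kcal/mol above the complex of the two partners; N6-C5 measures 1.90 Å (bond order 0.62), N9-C7 measures 1.72 Å (0.81). From the point at 73% of that stretch the energy has 27.8 kcal/mol yet to fall to the minimum at the product end of the path. The step has a reaction energy that comes to -20.5 kcal/mol between the minima at the two ends of the path, in electronic energy at B3LYP-D3(BJ)/def2-SVP in the gas phase.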